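Start with the drawing: `C[C:7](=[O:1])[C:10](c1ccco1)=[C:2]=[O:4].C[C:8]#[CH:9]>>C[c:7]1[o:1][c:8](C)[cH:9][c:2](=[O:4])[c:10]1-c1ccco1`. You see `C[C:7](=[O:1])[C:10](=[C:2]=[O:4])c1ccco1`, where C10 carries a furan ring and sits between the acetyl carbon C7 and the ketene carbon C2. The other molecule, `[CH:9]#[C:8]C`, is a terminal alkyne: C9 bears the hydrogen and C8 bears a methyl group. What is the one change? In the second reaction a methoxy group stands on C8 in place of the methyl group, as in `[CH:9]#[C:8]OC`. Where does that group sit? On C8, an atom that gains a bond: O1-C8 forms, and C2-C9 forms as well. The product, `Cc1cc(=O)c(-c2ccco2)c(C)o1`, has a six-membered ring holding one oxygen.

What would you expect from the structures alone? The forecaster reasoned that the methoxy oxygen would donate strongly into the triple bond. It reasoned that this polarization would make C9 strongly nucleophilic. C9 should then attack the electrophilic ketene carbon C2 with an excellent electronic match. The forecaster judged the methyl group a weak donor that would polarize the alkyne far less. It expected the methoxy member to have the lower barrier, by an amount typical for swapping an alkyl donor for an alkoxy donor.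

The level is ωB97M-V/def2-TZVP//B3LYP-D3(BJ)/def2-SVP in the gas phase and the energies are given in electronic energy, unless something else is named; a barrier is counted from the separated molecules. The blind forecast that the methoxy member would have the lower barrier holds: the barrier in electronic energy above the separated molecules at ωB97M-V/def2-TZVP//B3LYP-D3(BJ)/def2-SVP in the gas phase for the methoxy member, 10.5 kcal/mol, is lower than that for the methyl member, 20.0 kcal/mol. On the size of the gap, the blind forecast of 6.0 kcal/mol for the gap by which the methoxy member would lie below the other, both barriers taken in electronic energy above the separated molecules at ωB97M-V/def2-TZVP//B3LYP-D3(BJ)/def2-SVP in the gas phase, came out 3.5 kcal/mol too small.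

In the calculation, the barrier in electronic energy above the separated molecules at ωB97M-V/def2-TZVP//B3LYP-D3(BJ)/def2-SVP in the gas phase of the methyl member lies 9.5 kcal/mol above that of the methoxy member. Set beside that, the barrier in electronic energy above the separated molecules at B3LYP-D3(BJ)/def2-SVP in the gas phase for the methyl member, 14.1 kcal/mol, is higher than that for the methoxy member, 5.1 kcal/mol.

Now take each transition state in turn. The bond orders are of Wiberg's kind, in the IAO basis and the charges are IAO charges, at B3LYP-D3(BJ)/def2-SVP. Where does that leave O1-C8, the new bond on the atom that carries the group? At the transition state of the methyl member, C2-C9 is further along than O1-C8. And the methoxy member? At the transition state of the methoxy member, O1-C8 is less advanced than C2-C9. How far have the two forming bonds come? The mean share of their change in bond order that the two forming bonds have made at the transition state of the methyl member, 23%, is larger than that at the transition state of the methoxy member, 15%, and the transition state is early in both members. How evenly do they change? The synchronicity at the transition state of the methoxy member, 0.17, is smaller than that at the transition state of the methyl member, 0.40. Where does the step end? The reaction energy in electronic energy between the separate, relaxed molecules of the two sides at ωB97M-V/def2-TZVP//B3LYP-D3(BJ)/def2-SVP in the gas phase for the methyl member, -59.9 kcal/mol, is higher than that for the methoxy member, -73.0 kcal/mol.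

Now the charges, atom by atom, starting at C8, where the group sits. The charge on C8 at the transition state of the methyl member, 0.15 e, is more negative than that at the transition state of the methoxy member, 0.27 e. At O1, the other end of that new bond, the charge on O1 at the transition state of the methyl member, -0.46 e, is more positive than that at the transition state of the methoxy member, -0.49 e. At the ketene carbon C2, the charge on C2 at the transition state of the methoxy member, 0.44 e, and that at the transition state of the methyl member, 0.42 e, are about the same. At C9, the partner of C2, the charge on C9 at the transition state of the methoxy member, -0.32 e, is more negative than that at the transition state of the methyl member, -0.25 e. Does the charge on C9 go along with the barrier in this pair?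

In this pair the lower barrier in electronic energy above the separated molecules at ωB97M-V/def2-TZVP//B3LYP-D3(BJ)/def2-SVP in the gas phase goes with the more negative charge on C9 at the transition state.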